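Bonds first, read off the drawing: `N#CC[C:2](CC#N)=[N+:7]([O-])[O-].CC(C)(C)[CH:1]=[O:8]>>CC(C)(C)[C@H:1]([C:2](CC#N)(CC#N)[N+:7](=O)[O-])[O-:8]`. C2-C1 forms, and it is the one new bond. No link between atoms is drawn as lost, but C2-N7 drops to a single bond, C1-O8 drops to a single bond and one N7-O bond rises to a double bond. C2 carries two cyanomethyl arms as well as N7. C1 carries the tert-butyl group, a hydrogen and O8. In the drawn product a formal negative charge stands on O8, and N7 still has its two oxygens.

The step drawn here, read from left to right, is an addition of a nitronate to an aldehyde, the carbon-carbon step of the Henry reaction.

Open questions for later me: how high is the climb to the saddle point, from which starting point is it counted, and what happens to the number when the energy method changes?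

Unless something else is named, barriers are counted from the separated molecules and given in electronic energy, in a conductor-like polarizable continuum model of dimethyl sulfoxide, at ωB97M-V/def2-TZVP//B3LYP-D3(BJ)/ma-def2-SVP (with p functions on hydrogen); the geometries were optimised in that medium too. The calculation gives the addition a 9.6 kcal/mol barrier in electronic energy above the separated molecules at ωB97M-V/def2-TZVP//B3LYP-D3(BJ)/ma-def2-SVP (with p functions on hydrogen) in a conductor-like polarizable continuum model of dimethyl sulfoxide.

Now the second starting point. The same saddle point carries a 14.3 kcal/mol barrier in electronic energy above the complex of the two partners at ωB97M-V/def2-TZVP//B3LYP-D3(BJ)/ma-def2-SVP (with p functions on hydrogen) in a conductor-like polarizable continuum model of dimethyl sulfoxide.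

How far apart do the two zeros lie with the energies of the geometry method itself? Counted from the complex of the two partners the barrier in electronic energy at B3LYP-D3(BJ)/ma-def2-SVP (with p functions on hydrogen) in a conductor-like polarizable continuum model of dimethyl sulfoxide is 4.9 kcal/mol higher than counted from the separated molecules. Keep basis-set superposition in mind: with a double-zeta basis, partners that sit close use each other's basis functions, so the complex and the saddle point both come out a few kcal/mol too low relative to the separated molecules.

Next, the method. What does the barrier do when the structures stay put and only the energy method is swapped? Keeping the structures of the saddle point and of the minima on both sides as B3LYP-D3(BJ)/ma-def2-SVP (with p functions on hydrogen) gave them, the barrier in electronic energy above the separated molecules in a conductor-like polarizable continuum model of dimethyl sulfoxide is 9.7 kcal/mol at B3LYP-D3(BJ)/ma-def2-SVP (with p functions on hydrogen), 10.3 kcal/mol at M06-2X/def2-TZVP, 11.5 kcal/mol at ωB97X-D/def2-TZVP and 9.6 kcal/mol at ωB97M-V/def2-TZVP. I keep these side by side and rank none of them.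

Where does the step lead? The end of the path is the product `CC(C)(C)[C@@H:1]([O-:8])[C:2](CC#N)(CC#N)[N+:7](=O)[O-]`, with C1 and C2 now joined. The step carries a reaction energy of 13.9 kcal/mol in electronic energy between the minima at the two ends of the path at B3LYP-D3(BJ)/ma-def2-SVP (with p functions on hydrogen) in a conductor-like polarizable continuum model of dimethyl sulfoxide. The path ends on a reaction energy of 11.1 kcal/mol in electronic energy between the minima at the two ends of the path at ωB97M-V/def2-TZVP//B3LYP-D3(BJ)/ma-def2-SVP (with p functions on hydrogen) in a conductor-like polarizable continuum model of dimethyl sulfoxide.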